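How high is the barrier of this step? You will get that answer at the end; begin with the drawing, which shows a ketone on a furan ring beside an iron complex: `C[C:5](c1coc(C2=CN3CCC2CC3)c1)=[O:7].[FeH2:6]<-1<-2(<-[C-]#[O+])<-[P](c3ccccc3)(c3ccccc3)CC[NH:8]1CC[P:1]2(c1ccccc1)c1ccccc1>>C[C@H:5](c1coc(C2=CN3CCC2CC3)c1)[O-:7].[FeH+:6]<-1<-2(<-[P:1](c3ccccc3)(CC[NH:8]1CC[P]2(c1ccccc1)c1ccccc1)c1ccccc1)<-[C-]#[O+]`

The step is the shift of a hydride from a pincer complex of iron to a carbonyl group, as far as the ion pair. Look at the ketone first: C5 carries a methyl group, O7 and the furan ring, and that ring also bears a bicyclic amine with a carbon-carbon double bond. Both energies and geometries come from OrbMol v2, a neural network potential.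

What sits on the metal? The ligands on Fe6 at the start include carbon monoxide and an amine pincer with two diphenylphosphino arms, and you also find H6a and H6b on Fe6, while H8 sits on N8. Which atoms move? By the drawing, C5-H6b forms, and Fe6-H6b breaks.

Now ask what the drawing leaves open. How do the partners stand at the outset? At the start the two drawn molecules lie together as a single complex. Does H6b leave the metal entirely? The drawing omits it, but at the end H6b is still held by Fe6 as well. What becomes of H8 and the ions? At the end H8 is still on N8 and holds O7, and the two ions lie together as a pair. How do the electrons pair? All three points were computed with paired spins, as a singlet.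

What does the top look like? C5-H6b is 1.59 Å at the top, while Fe6-H6b reads 1.65 Å at the top. At the top O7···H8 reads 1.78 Å, and N8-H8 is 1.04 Å at the top. O7-C5 is 1.26 Å at the top. Fe6-H6a measures 1.53 Å at the top, and Fe6-P1 reads 2.21 Å at the top. At the top Fe6-N8 measures 2.06 Å. No bond lengths are given for the start and the end, as too few were checked.

Turn now to the energies. OrbMol v2 was fitted to ωB97M-V/def2-TZVPD; a small network taught at that level on similar steps corrected its electronic energies. Here is the answer you came for. The measure is gas-phase electronic energy, from the starting form. The step crosses a barrier of 10.5 kcal/mol. The start is one located arrangement of the partners, in one conformer, which need not be the lowest. Counted from the start, the final form is 7.7 kcal/mol higher. The finish faces a return barrier of 2.8 kcal/mol. In one direction, forward or back, the barrier is near the error of the method. Electronic energies contain no zero-point energy, while a hydrogen moves in this step.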